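How much does the barrier of this step change when I change the level of theory: `C/[C:8](c1cccc(C(F)(F)F)c1)=[S+:9]\[O-:2].FC(F)(F)[C:3]#[CH:4]>>C[C@@:8]1(c2cccc(C(F)(F)F)c2)[S:9][O:2][CH:4]=[C:3]1C(F)(F)F`?

Let us start with the bonds. Two bonds form, C8-C3 and O2-C4. C8-S9 drops to a single bond, and C3-C4 drops to a double bond. Now read the labels on the left. C8 carries a methyl group and an aryl ring with a trifluoromethyl group, and it is doubly bonded to S9, which carries O2. The alkyne has a trifluoromethyl group on C3 and a hydrogen on C4. On the right, C8 stands in a ring, bonded to S9 and C3, and O2 links S9 to C4.

The step drawn here, read from left to right, is a 1,3-dipolar cycloaddition of a sulfine (a thiocarbonyl oxide) to an alkyne.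

At the saddle point the reacting atoms form a ring of five atoms. That saddle point and the minima on both sides were optimised at B3LYP-D3(BJ)/def2-SVP. The other two levels, M06-2X/6-31G(d) and ωB97M-V/def2-TZVP, are single points on those geometries. So your question splits in three. What does going to each of the other levels do to the barrier? How high is the barrier at each level? And what is the reaction energy at each one?

One convention comes before any number: barriers are counted from the separated molecules; unless something else is named they are given in electronic energy, in the gas phase, at B3LYP-D3(BJ)/def2-SVP. Take the shifts ahead of the barriers themselves, beginning with the first of the two single-point levels: in electronic energy in the gas phase, the change from B3LYP-D3(BJ)/def2-SVP to M06-2X/6-31G(d)//B3LYP-D3(BJ)/def2-SVP raises the barrier, counted from the separated molecules, by 3.5 kcal/mol. Now the second: in electronic energy in the gas phase, the change from B3LYP-D3(BJ)/def2-SVP to ωB97M-V/def2-TZVP//B3LYP-D3(BJ)/def2-SVP raises the barrier, counted from the separated molecules, by 10.5 kcal/mol.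

With the shifts in hand, the barriers themselves are the next thing to write down. For this one saddle point, the barrier in electronic energy above the separated molecules in the gas phase, always with the saddle point and the minima on both sides as optimised at B3LYP-D3(BJ)/def2-SVP, comes to 6.8 kcal/mol at B3LYP-D3(BJ)/def2-SVP, 10.2 kcal/mol at M06-2X/6-31G(d) and 17.3 kcal/mol at ωB97M-V/def2-TZVP.

Your last question concerns the whole step, from the left side of the drawing to the right. For that, the calculation finds a -65.4 kcal/mol reaction energy in electronic energy between the separate, relaxed molecules of the two sides at B3LYP-D3(BJ)/def2-SVP in the gas phase. Next comes a -69.6 kcal/mol reaction energy in electronic energy between the separate, relaxed molecules of the two sides at M06-2X/6-31G(d)//B3LYP-D3(BJ)/def2-SVP in the gas phase. Then comes a -54.8 kcal/mol reaction energy in electronic energy between the separate, relaxed molecules of the two sides at ωB97M-V/def2-TZVP//B3LYP-D3(BJ)/def2-SVP in the gas phase.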